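Take the structures as drawn before anything else: `c1(ccccc1)C[C:9](C(=O)c1ccsc1)=[CH2:1].[C:4](C)(C)C>>C[C:4](C)(C)[CH2:1][C:9](Cc1ccccc1)C(=O)c1cscc1`. C1 is the methylene end of the alkene, with nothing but hydrogens on it. C9 bears a benzyl group and a carbonyl group, and the carbonyl carbon bears a thiophene ring. C4 is the radical carbon of the tert-butyl radical and carries three methyl groups.

What happens here is an addition of a carbon radical to the methylene end of an alkene that bears a carbonyl group. One bond forms, C1-C4, and C1-C9 turns into a single bond.

What can be inferred from these structures alone? The forecaster reasoned that charge transfer from the radical to the alkene should help considerably. It expected a clearly exothermic step and an early transition state with a long forming bond. It reasoned that the need for orbital overlap would keep that bond from being very long. The forecaster assumed that the attraction between the partners would be partly retained at the saddle point. It expected soft modes to stiffen there, and that should cost some additional free energy.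

So what has to be known first? How far apart are C1 and C4 in the transition state? The computed structure has a C1-C4 distance of 2.38 Å at the saddle. The guess of 2.32 Å for C1-C4 proved 0.06 Å too short. For the finished bond, the computed geometry shows C1-C4 at 1.55 Å at the path's end.

What of the alkene bond? The computation finds C1-C9 of length 1.33 Å at the path's reactant end, then a C1-C9 distance of 1.35 Å at the transition state and a C1-C9 distance of 1.49 Å at the end of the path.

An energy means nothing until its terms are fixed: gas-phase free energy (Grimme's treatment of low modes, 298 K, 1 atm) is meant, measured from the complex of both partners. Behind both geometries and energies stands the neural network potential OrbMol v2.

How high is the step, then? The climb comes out as a 4.1 kcal/mol barrier. The blind forecast of 7.5 kcal/mol for the barrier ended up 3.4 kcal/mol too high. The start is one located arrangement of the partners, in one conformer, which need not be the lowest.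

Where does the step end? The balance is a reaction energy of -24.0 kcal/mol from one end of the path to the other. The potential approximates ωB97M-V with def2-TZVPD.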